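`c1ccc([N+:9](=[CH2:5])[O-:7])cc1.CC(=O)O[CH:6]=[CH2:1]`

I start with what is drawn. C5 is a methylene end, double-bonded to N9. N9 carries a phenyl group and O7. N9 has the formal positive charge and O7 the formal negative one. In the other molecule, C1 is also a methylene end, and C6 bears the acetoxy group.

I write the step down: `c1ccc([N+:9](=[CH2:5])[O-:7])cc1.CC(=O)O[CH:6]=[CH2:1]>>CC(=O)O[C@H:6]1[CH2:5][N:9](c2ccccc2)[O:7][CH2:1]1`.

As drawn, from left to right, this step is a 1,3-dipolar cycloaddition of a nitrone to an alkene.

Two bonds form: C5-C6 and O7-C1. C5-N9 drops to a single bond. C6-C1 drops to a single bond as well. The product has a five-membered ring made of C6, C5, N9, O7 and C1. The acetoxy group stays on C6, and the phenyl group stays on N9.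

Now the saddle point. Its geometry was optimised at B3LYP-D3(BJ)/def2-SVP, and so were the minima on both sides. Every other level I take up is a single point on those geometries. At the saddle point the five reacting atoms form a ring, and the shape is endo, with acetoxy as the reference group.

Two questions are open. How high is the barrier? And how far does its number differ from level to level?

One line for what comes next: the setting, unless another is named: electronic energy, B3LYP-D3(BJ)/def2-SVP, the gas phase, with a barrier measured from the separated molecules. I begin at the geometry's own level, where the calculation gives a barrier of 2.2 kcal/mol in electronic energy above the separated molecules at B3LYP-D3(BJ)/def2-SVP in the gas phase. Across the whole step, from the two molecules to the ring, I note a -37.2 kcal/mol reaction energy in electronic energy between the separate, relaxed molecules of the two sides at B3LYP-D3(BJ)/def2-SVP in the gas phase.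

Next I take B3LYP/6-31G(d), a single point on the same geometries. The saddle point now comes out with a barrier of 12.5 kcal/mol in electronic energy above the separated molecules at B3LYP/6-31G(d)//B3LYP-D3(BJ)/def2-SVP in the gas phase. For the whole step I write down a -29.6 kcal/mol reaction energy in electronic energy between the separate, relaxed molecules of the two sides at B3LYP/6-31G(d)//B3LYP-D3(BJ)/def2-SVP in the gas phase. What is the shift against the geometry's own level? With B3LYP-D3(BJ)/def2-SVP as the reference, B3LYP/6-31G(d)//B3LYP-D3(BJ)/def2-SVP gives a barrier, counted from the separated molecules, that is 10.3 kcal/mol higher, in electronic energy in the gas phase.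

Then I turn to PBE0-D3(BJ)/def2-TZVP, again a single point. Here the saddle point carries a barrier of 5.7 kcal/mol in electronic energy above the separated molecules at PBE0-D3(BJ)/def2-TZVP//B3LYP-D3(BJ)/def2-SVP in the gas phase. The whole step comes to a -38.7 kcal/mol reaction energy in electronic energy between the separate, relaxed molecules of the two sides at PBE0-D3(BJ)/def2-TZVP//B3LYP-D3(BJ)/def2-SVP in the gas phase. I ask for the shift once again. With B3LYP-D3(BJ)/def2-SVP as the reference, PBE0-D3(BJ)/def2-TZVP//B3LYP-D3(BJ)/def2-SVP gives a barrier, counted from the separated molecules, that is 3.5 kcal/mol higher, in electronic energy in the gas phase.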